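`Clc1ccc(-c2cc[n:5][c:1]([N:4]=[N+:6]=[N-:3])c2)cc1`

One bond to make, N5-N3, and none to break as drawn, in `Clc1ccc(-c2cc[n:5][c:1]([N:4]=[N+:6]=[N-:3])c2)cc1>>Clc1ccc(-c2cc[n:5]3[n:3][n:6][n:4][c:1]3c2)cc1`. I read the chain off the left side of the arrow. N4 sits on C1. N6 is the middle atom of the chain. N3 is its free end. N5 is the ring nitrogen bonded to C1. So N3 has to bond to N5, and the chain then closes on the ring it hangs from. On the left side the chain is drawn with a formal plus charge on N6 and a formal minus charge on N3. On the right side both formal charges are gone. There N3 is bonded to N5 and N6, and N4 is bonded to C1 and N6. I count a five-membered ring fused to the six-membered ring. The chlorophenyl group stands on the six-membered ring on both sides, and none of its atoms carries a label.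

The step drawn here, read from left to right, is an azide-tetrazole ring closure.

I want the other changes too. The bond orders are of Wiberg's kind, in the IAO basis and the charges are IAO charges. In the calculation, C1-N4 goes up in order and N6-N3 goes down.

Now I need an energy scale. Energies are given in electronic energy at B3LYP-D3(BJ)/def2-SVP in the gas phase, unless something else is named, and a barrier is counted from the minimum at the reactant end of the path. I look at N5-N3 near the start of the stretch. At 2% of the stretch of the path in which the bonds change the electronic energy at B3LYP-D3(BJ)/def2-SVP in the gas phase is 14.3 kcal/mol above the minimum at the reactant end of the path, with N5-N3 at 2.44 Å (bond order 0.09).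

Does the path run in one stage, or does it stop at an intermediate on the way? The path runs in one stage. Where does the transition state lie? The transition state comes at 48% of the stretch of the path in which the bonds change. How far has N5-N3 got at that point? At 48% of the stretch of the path in which the bonds change the electronic energy at B3LYP-D3(BJ)/def2-SVP in the gas phase is 20.6 kcal/mol above the minimum at the reactant end of the path, with N5-N3 at 1.98 Å (bond order 0.45).

How high is the climb to it? The calculation gives a barrier of 20.6 kcal/mol in electronic energy above the minimum at the reactant end of the path at B3LYP-D3(BJ)/def2-SVP in the gas phase. Beside that stands a barrier of 20.2 kcal/mol in electronic energy above the minimum at the reactant end of the path at ωB97M-V/def2-TZVP//B3LYP-D3(BJ)/def2-SVP in the gas phase. Is the transition state early or late? Judged by how far the bond changes have come, the transition state is early. Where on the stretch does N5-N3 get halfway? N5-N3 reaches half of its change at 60% of the stretch of the path in which the bonds change.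

I stay with N5-N3 for one more look. At 96% of the stretch of the path in which the bonds change the electronic energy at B3LYP-D3(BJ)/def2-SVP in the gas phase is 6.4 kcal/mol above the minimum at the reactant end of the path, with N5-N3 at 1.45 Å (bond order 1.08). The point at 96% of that stretch is not the path's end: its energy stands 4.9 kcal/mol above the minimum at the product end of the path. The step has a reaction energy of 1.5 kcal/mol in electronic energy between the minima at the two ends of the path at B3LYP-D3(BJ)/def2-SVP in the gas phase. On the same geometries the more reliable ωB97M-V/def2-TZVP gives this step a reaction energy of -4.0 kcal/mol. In electronic energy the step is therefore downhill, not uphill.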